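A: In `C/[N:2]=[C:8](\C(F)(F)F)[CH-:3][N+:4]#[C:9]C(F)(F)F>>C[n:2]1[c:8](C(F)(F)F)[cH:3][n:4][c:9]1C(F)(F)F`, one bond has to form, C9-N2, and none is drawn as breaking.

B: What name does the step go by?

A: The step drawn here, read from left to right, is a ring closure of a C-imidoyl nitrile ylide to an imidazole.

B: Which groups sit on the reacting atoms?

A: N2 carries the methyl group, and C9 carries a trifluoromethyl group. C8, the neighbour of N2, carries the other trifluoromethyl group. C3 has one hydrogen and the formal negative charge, and N4 has the formal positive charge.

B: Then two questions are open. How close are N2 and C9 at the saddle point, and what has happened by then to C3-C8, C9-N4 and C8-N2?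

A: One convention comes ahead of the answer: by bond order is meant the Wiberg bond order in the IAO basis, by charge the IAO charge, at B3LYP-D3(BJ)/def2-SVP. The optimised structure has C9-N2 at 2.69 Å at the transition state, with C9-N2 with a bond order of 0.15. As a share of the whole change, C9-N2 has made 6% of its change in bond order.

B: And the three bonds along the chain?

A: The saddle point shows C3-C8 with a bond order of 1.09, C9-N4 with a bond order of 2.01 and C8-N2 with a bond order of 1.79.

B: Where does that place the saddle point on the path?

A: The transition state is early.

B: Does the charge shift at either end of the new bond?

A: The calculation has -0.25 e on N2 at the reactant end of the path and -0.25 e on N2 at the transition state. For the other end it has -0.05 e on C9 at the reactant end of the path and -0.01 e on C9 at the transition state.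

B: How high is the climb?

A: We need the terms for that: the setting, unless another is named: free energy (low modes after Grimme, 1 atm), ωB97M-V/def2-TZVP//B3LYP-D3(BJ)/def2-SVP, the gas phase, with a barrier measured from the minimum at the reactant end of the path. The climb comes out as a barrier of 1.9 kcal/mol above the minimum at the reactant end of the path, in free energy (low modes after Grimme, 1 atm) at ωB97M-V/def2-TZVP//B3LYP-D3(BJ)/def2-SVP in the gas phase.

B: Does a continuum model around the molecule change the barrier?

A: At B3LYP-D3(BJ)/def2-SVP, in electronic energy, the SMD (solvation model based on density) continuum model of acetonitrile in place of the gas phase moves the barrier, counted from the reactant at its lowest located minimum, by 0.7 kcal/mol: the two values count as about the same.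

B: And where does the step end?

A: It ends at the ring, with a reaction energy of -69.0 kcal/mol between the minima at the two ends of the path, in free energy (low modes after Grimme, 1 atm) at ωB97M-V/def2-TZVP//B3LYP-D3(BJ)/def2-SVP in the gas phase.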